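The bonds to make and break, atom by atom, can be read from this drawing: `C[C:2](C)=[CH2:1].C[C:9](=[O:8])[O:10][OH:4]>>C[C:2]1(C)[CH2:1][O:4]1.C[C:9]([OH:8])=[O:10]`. As drawn, from left to right, this step is an epoxidation of an alkene by a peracid (the Prilezhaev reaction). C1-O4 and C2-O4 are new on the product side, and so is H4-O8; O4-H4 and O4-O10 are gone. On the left stand an alkene and a peracid. The alkene has C1 as a methylene end, double-bonded to C2, and C2 carries two methyl groups. The peracid is peracetic acid: C9 carries a methyl group, a double bond to O8 and a single bond to O10, and O10 is joined to O4, which bears H4. On the right stand an epoxide and acetic acid. The epoxide is a three-membered ring of two carbons and one oxygen. O4 passes from O10 to the alkene carbons, and H4 passes from O4 to O8. C1-C2 drops to a single bond. C9-O8 drops to a single bond, and O10-C9 rises to a double bond. Electronic energies in the gas phase are used throughout; a reaction energy is the difference between the separate, relaxed molecules of the two sides; both levels are run on one set of geometries, from B3LYP-D3(BJ)/def2-SVP. For this step the calculation gives a reaction energy of -49.0 kcal/mol at B3LYP-D3(BJ)/def2-SVP and of -51.0 kcal/mol at ωB97M-V/def2-TZVP: a shift of -2.0 kcal/mol. For this class (503 counted steps), the median shift is -2.0 kcal/mol, with eight of ten between -2.8 kcal/mol and -1.4 kcal/mol; this step, one of those counted, lies inside that span. Given a further step of the class, take 2.0 kcal/mol off its reaction energy at B3LYP-D3(BJ)/def2-SVP to estimate the one at ωB97M-V/def2-TZVP, allowing 0.8 kcal/mol, as far as that span reaches from the median; that margin is on the change of level alone. On this step -49.0 kcal/mol less 2.0 kcal/mol gives -51.0 kcal/mol, which is the value computed at ωB97M-V/def2-TZVP to the tenth.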